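The reaction as drawn is `C[C:7](Cl)=[C:5]=O.FC(F)[CH:4]=[O:3]>>C[C@@:7]1(Cl)[C:5](=O)[O:3][C@@H:4]1C(F)F`. Two molecules stand on the left, and each carries its substituents at or beside the atoms that react. In `C[C:7](Cl)=[C:5]=O`, C7 bears a methyl group and a chlorine atom and is double-bonded to C5. C5 bears no substituent beyond a terminal oxygen, to which it is also double-bonded, and this makes it the central carbon of two cumulated double bonds. In `FC(F)[CH:4]=[O:3]`, C4 bears a hydrogen atom and a difluoromethyl group and is double-bonded to O3, and O3 carries nothing further. The two fluorine atoms stand on the carbon next to C4, one atom removed from it, whereas the chlorine atom stands directly on C7.

As drawn, from left to right, this step is a [2+2] cycloaddition of a ketene with a carbonyl compound to a beta-lactone.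

Two bonds form between the molecules. C7-C4 forms between the carbon that bears the methyl group and the chlorine atom and the carbon that bears the difluoromethyl group. C5-O3 forms between the central carbon of the ketene and the oxygen of the aldehyde. In the same step, C7-C5 drops to a single bond, and C4-O3 drops to a single bond. The atoms that these bonds link stay linked in the product. The terminal oxygen on C5 stays double-bonded as drawn and is the carbonyl oxygen of the product.

The product, `C[C@@:7]1(Cl)[C:5](=O)[O:3][C@@H:4]1C(F)F`, holds a ring of four atoms, running C7, C5, O3, C4 and back to C7. C7 keeps its methyl group and its chlorine atom, and C4 keeps its hydrogen atom and its difluoromethyl group. The two substituted carbons are therefore neighbours in the ring, while C5 and O3 form its ester link. Counting neighbours shows the change at each atom as drawn: C7 and C4 each go from three neighbours to four, C5 goes from two to three, and O3 goes from one to two. C7 and C4 each end up with four different groups, and the product is drawn with a defined configuration at both of them.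

How far a bond has come means the share that it has made of its change in Wiberg bond order between the path's two ends; energies are electronic, at B3LYP-D3(BJ)/def2-SVP, in the gas phase, counted from the complex of the two partners. The step has a barrier of 27.0 kcal/mol and a reaction energy of -36.4 kcal/mol. The saddle point in numbers: C7-C4 2.61 Å (bond order 0.25) and C5-O3 1.64 Å (bond order 0.56). 40%: so far, on the mean, the two forming bonds have come at the saddle point; over 342 steps of the class, computed alike, the median is 34%, and the middle eight tenths run from 29% to 41%: this step lies at the upper edge of that span, within a point of its end. Cut in two at their median reaction energy, -30.7 kcal/mol, these steps part so: the more downhill half has its saddle points at a median of 32%, the other half at 36%: 4 points apart, the more downhill half the less far along, but step by step the tie is weak (a correlation of +0.33 between reaction energy and progress; under +0.50): in this class the two halves do not part clearly; this step is of the more downhill half. From class to class: of the 87 classes computed alike, the third whose median reaction energies are the most downhill (-107.9 kcal/mol to -31.5 kcal/mol) has its classes' saddle points at a median of 27%, the middle third 39%, the third at the uphill end (-9.5 kcal/mol to +39.7 kcal/mol) 51%; this step's class, at -30.7 kcal/mol, is of the middle third; for related steps textbooks know this direction, the more downhill the earlier the saddle point, as the Hammond postulate. A next step of this step's class has 7 points to allow for around the class's median: eight of ten or more of its steps keep within that.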